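In `C1CC1[C:8]([CH:3]=[CH2:2])=[CH2:9].CCOC(=O)[C:7]#[CH:6]>>CCOC(=O)[C:7]1=[CH:6][CH2:2][CH:3]=[C:8](C2CC2)[CH2:9]1`, which bonds have to be made and which broken? C2-C6 and C9-C7 are the two to be made.

The step drawn here, read from left to right, is a Diels-Alder reaction with an alkyne as the dienophile. Turning an acyl group about its bond to the alkyne carbon can give more than one saddle point, and only one of them is given here, so its barrier is not shown to be the lowest; in a check of twelve reactions of ester and ketone alkynes (b3lyp-d3bj with def2-svp, three starts each, one group turned) two or three were found, the next about as high as the lowest on ten.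

What sits at the reacting atoms? In `[CH2:2]=[CH:3][C:8](=[CH2:9])C1CC1` the four-carbon chain runs C2, C3, C8, C9, with double bonds between C2 and C3 and between C8 and C9. C2 and C9 are methylene ends, C3 carries one hydrogen, and C8 carries a cyclopropyl group. In `[CH:6]#[C:7]C(=O)OCC` the triple bond joins C6 and C7. C6 carries one hydrogen, and C7 carries an ethyl ester group.

Which atoms meet, and what is broken? C2 bonds to C6, and C9 bonds to C7. Nothing is broken outright. C3-C8 rises to a double bond, C2-C3 drops to a single bond, C8-C9 drops to a single bond, and C6-C7 drops to a double bond.

What is new in the product? `CCOC(=O)[C:7]1=[CH:6][CH2:2][CH:3]=[C:8](C2CC2)[CH2:9]1` has a new ring of six carbons, in which C2 and C9 are methylene groups, C6 bears its hydrogen, C7 the ester group and C8 the cyclopropyl group.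

Geometries from B3LYP-D3(BJ)/def2-SVP; on them electronic energies in the gas phase, barriers from the separated molecules. This step's barrier is 9.9 kcal/mol at B3LYP-D3(BJ)/def2-SVP and 17.5 kcal/mol at ωB97M-V/def2-TZVP: it moves by +7.6 kcal/mol. In its class 377 steps are computed alike, median move +6.2 kcal/mol; eight of ten are found in the span from +4.8 kcal/mol to +8.3 kcal/mol: this step lies inside that span. For a next step of this class computed alike, add the class's median to its barrier at B3LYP-D3(BJ)/def2-SVP and allow 2.1 kcal/mol either way for the barrier at ωB97M-V/def2-TZVP: no fewer than eight of ten counted steps lay within the allowance. If nothing is added, this step's barrier at B3LYP-D3(BJ)/def2-SVP is 7.6 kcal/mol off the one at ωB97M-V/def2-TZVP; after the median is added the sum, 16.1 kcal/mol, stands 1.4 kcal/mol away, within the allowance. This step is one of the 377 steps counted.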